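In `CC(C)/[CH:7]=[S+:2]/[O-:5]` an isopropyl group and one hydrogen stand on C7, which is doubly bonded to S2; S2 carries a formal positive charge and its neighbour O5 a formal negative charge. The chain of C7, S2 and O5 is thus a three-atom unit, with C7 and O5 as its two ends. In `C/[CH:1]=[CH:8]\c1ccoc1` the double bond C1-C8 has one substituent and one hydrogen at each end: a methyl group on C1 and a furan ring on C8, attached through a ring carbon that is not next to the ring oxygen. The double bond is drawn cis, with the methyl group and the furan ring on the same side of it. Joining the ends of the two partners pairs C7 with C8 and O5 with C1, and this gives `CC(C)[C@@H:7]1[S:2][O:5][C@H:1](C)[C@@H:8]1c1ccoc1`. The product holds a five-membered ring of C7, S2, O5, C1 and C8, with no double bond in it. Two bonds form, C7-C8 and O5-C1. C7-S2 drops to a single bond, and C8-C1 drops to a single bond as well. In the product S2 has single bonds to C7 and O5, O5 has single bonds to S2 and C1, and neither atom bears a formal charge. The isopropyl group stands on C7, the furan ring on the neighbouring C8, and the methyl group on C1, next to O5. Each of these three ring carbons carries four different groups, and each is drawn with a defined configuration. The furan ring is the same in the partner and in the product. The transition state of this step is endo, and at it the five reacting atoms form a ring. How high is the barrier of this step? No structure was relaxed in a solvent: each number there rests on single points at the gas-phase geometries and is set against the gas phase; energies are electronic, at B3LYP-D3(BJ)/def2-SVP, the barrier counted from the complex of the two partners; 0.5 kcal/mol or less counts as about the same. The calculation gives the step a barrier of 17.2 kcal/mol in the gas phase. The conductor-like model raises the barrier by 0.9 kcal/mol in acetonitrile and raises it by 0.4 kcal/mol in toluene: the second counts as about the same as in the gas phase. SMD raises the barrier by 0.6 kcal/mol in acetonitrile and raises it by 0.3 kcal/mol in toluene: the second counts as about the same as in the gas phase. For each solvent the two continuum models, the conductor-like one and SMD, give barriers within 0.5 kcal/mol of each other. By charge is meant the IAO charge. The labelled atoms are C7, S2 and O5 of the one partner and C1 and C8 of the other; at them C7-C8 and O5-C1 form, and C7-S2 and C8-C1 drop to single bonds. Signs aside, the labelled atoms bear 0.57 e less charge at the transition state than at the reactant end of the path. Of every 100 steps computed alike whose labelled atoms bear over 0.10 e less charge, signs aside, at the transition state, acetonitrile in the conductor-like model lowers the barrier in 31, leaves it about the same in 35 and raises it in 34: this step is one of the 34 with the higher barrier; in SMD acetonitrile raises this step's barrier. A basis as small as def2-SVP describes oxidised sulfur poorly. With the geometries unchanged, a better level, ωB97M-V/def2-TZVP, gives this step a gas-phase barrier of 24.2 kcal/mol.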